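The case begins at the reactant end of the path, with `CN(C)C(=O)CC#N`, a molecule in which one methylene carbon carries a dimethylamide group on one side and a cyano group on the other. The step as drawn is `C[N:4](C)[C:5](=[O:9])[CH2:2][C:8]#N>>[O:9]=[C:5]=[CH2:2].C[N:4](C)[C:8]#N`. One molecule goes to two: `[CH2:2]=[C:5]=[O:9]`, which keeps C2, C5 and O9, and `CN(C)C#N`, which joins the nitrogen of the dimethylamide group to the cyano group.

The labels make the connections plain. N4, with its two methyl groups, is bonded to the carbonyl carbon C5. C5 holds O9 and is bonded to the methylene carbon C2, and C2 is bonded to C8, the carbon of the cyano group. N4 and C8 thus stand three bonds apart in the reactant. Comparing the two sides of the drawn reaction, N4-C8 forms, C2-C8 breaks, N4-C5 breaks, and C2-C5 rises to a double bond. The cyano group passes from C2 to N4, and the dimethylamino unit leaves C5. At the transition state, four of the five labelled atoms form a ring, and a bond that changes only in its computed order, C5-O9, lies outside it.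

The drawn structures fix which bonds change. They leave several matters open. Where on the path does the transition state lie? How high does it stand? Do N4-C8, C2-C8 and N4-C5 change together or one after the other?

Two conventions apply to all that comes next. Barriers are counted from the minimum at the reactant end of the path; unless something else is named they are given in electronic energy, in the gas phase, at B3LYP-D3(BJ)/def2-SVP. The bond orders are of Wiberg's kind, in the IAO basis and the charges are IAO charges.

Three distances carry the account: the gap between N4 and C8, and the two bonds that are to break. In the calculation, 2% into the stretch of the path in which the bonds change, the electronic energy at B3LYP-D3(BJ)/def2-SVP in the gas phase stands at 25.1 kcal/mol above the minimum at the reactant end of the path; N4-C8 is 2.38 Å long (bond order 0.03), C2-C8 is 1.48 Å long (1.05), N4-C5 is 1.39 Å long (1.07).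

The next place to look is the summit of the path. The transition state lies at 52% of the stretch of the path in which the bonds change, and judged by how far the bond changes have come, the transition state is central. The path has a single stage. The climb to that saddle point comes out as an 81.1 kcal/mol barrier in electronic energy above the minimum at the reactant end of the path at B3LYP-D3(BJ)/def2-SVP in the gas phase. Beside it stands an 82.5 kcal/mol barrier in electronic energy above the minimum at the reactant end of the path at ωB97M-V/def2-TZVP//B3LYP-D3(BJ)/def2-SVP in the gas phase.

What, then, of the sequence of the three bonds? N4-C8 is half changed at 40% of the stretch of the path in which the bonds change; C2-C8 is half changed at 49% of that stretch; N4-C5 is half changed at 56% of that stretch.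

The same three distances can be read again on the far side of the summit, where the gap between N4 and C8 has become a bond. Along the computed path, 75% into the stretch of the path in which the bonds change, the electronic energy at B3LYP-D3(BJ)/def2-SVP in the gas phase stands at 66.1 kcal/mol above the minimum at the reactant end of the path; N4-C8 is 1.38 Å long (bond order 1.05), C2-C8 is 2.42 Å long (0.06), N4-C5 is 1.88 Å long (0.37).

At 75% of that stretch the path is not yet at its end: the energy there lies 28.0 kcal/mol above the minimum at the product end of the path. The step as a whole carries a reaction energy of 38.1 kcal/mol in electronic energy between the minima at the two ends of the path at B3LYP-D3(BJ)/def2-SVP in the gas phase.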